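A: The bonds to make and break can be read from `C[C:6]#[N+:9][C-:8](c1ccccc1)[CH:4]=[CH2:5]>>C[C:6]1=[N:9][C:8](c2ccccc2)=[CH:4][CH2:5]1`: C6-C5 forms, and no bond breaks. As drawn, from left to right, this step is a 1,5-electrocyclisation of a C-vinyl nitrile ylide.

B: Then what else changes in the drawing?

A: C6-N9 is drawn triple on the left and double on the right. C4-C5 drops to a single bond, and C8-C4 rises to a double bond. C8-N9 is drawn single on both sides. N9 joins C6 to C8, so the chain C6, N9, C8, C4, C5 runs through five atoms, and its two ends meet. The product is a five-membered ring, and the formal charges on N9 and C8 are gone.

B: What sits on these atoms?

A: A methyl group sits on C6 and a phenyl group on C8. C5 is a methylene end, and C4 carries one hydrogen.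

B: That leaves several open questions. Does an intermediate lie between the two ends of the path? How far apart are C6 and C5 at the transition state? Where does that point lie between reactant and product?

A: On the intermediate, the path runs in one stage. The saddle point has a C6-C5 distance of 2.42 Å at the transition state, against a C6-C5 distance of 1.51 Å at the product end of the path.

B: Take a second measure. By bond order is meant the Wiberg bond order in the IAO basis, by charge the IAO charge, at B3LYP-D3(BJ)/def2-SVP. Where does C6-C5 stand?

A: C6-C5 has made 25% of its change in bond order at the transition state, with a C6-C5 bond order of 0.31. This is an early transition state.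

B: And the bonds of the chain, at that same point?

A: The optimised structure has a C6-N9 bond order of 1.94 at the transition state and a C4-C5 bond order of 1.60. Beside them stand a C8-C4 bond order of 1.29 and a C8-N9 bond order of 1.31.

B: Do the two carbons that meet change their charges on the way to the saddle point?

A: For C6, the calculation places 0.00 e on C6 at the reactant end of the path and 0.07 e on C6 at the transition state. For the methylene carbon, the charges are -0.31 e on C5 at the reactant end of the path and -0.32 e on C5 at the transition state.

B: Now the energies. How high is the climb?

A: The level is PBE0-D3(BJ)/def2-TZVP//B3LYP-D3(BJ)/def2-SVP in the gas phase and the energies are given in electronic energy, unless something else is named; a barrier is counted from the minimum at the reactant end of the path. The ring closure needs a barrier in electronic energy above the minimum at the reactant end of the path at PBE0-D3(BJ)/def2-TZVP//B3LYP-D3(BJ)/def2-SVP in the gas phase that comes to 9.6 kcal/mol.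

B: And where does the step end?

A: The ring is reached with a -49.1 kcal/mol reaction energy in electronic energy between the minima at the two ends of the path at PBE0-D3(BJ)/def2-TZVP//B3LYP-D3(BJ)/def2-SVP in the gas phase.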